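`Cc1ccc([CH2:7][CH2:9][Se@@:4](C)=[O:2])cc1>>Cc1ccc([CH:7]=[CH2:9])cc1.C[Se:4][OH:2]` and `CC(=O)N[CH2:7][CH2:9][Se@@:4](C)=[O:2]>>CC(=O)N[CH:7]=[CH2:9].C[Se:4][OH:2]`.

The pair shown is made of two reactions of a single class: from left to right as drawn, a selenoxide syn elimination each time.

One change between the two structures: the group on C7, a para-tolyl ring in the 4-methylphenyl member and an acetamido group in the acetamido member. Left-hand side of each reaction: one molecule, a two-carbon chain, with the group and H7 on C7 and Se4 on C9. Se4 carries a methyl group and a doubly bonded oxygen, O2. Right-hand side: two molecules. One is the alkene made of C7 and C9. The other is the small selenium molecule, where Se4 keeps its methyl group and has a single bond to O2, and O2 carries the former H7.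

Bond changes, the same for both members: H7-O2 forms, H7-C7 breaks, C9-Se4 breaks, and C7-C9 rises to a double bond.

Where the group sits: directly on C7, an atom whose bonds change, on both sides. On the left C7 is a saturated carbon; on the right it is one end of the double bond. The 4-methylphenyl member attaches through a ring carbon, with its methyl group further off, across the ring. The acetamido member attaches through nitrogen, with the carbonyl one atom further off.

Lower means further towards the negative; at 1.0 kcal/mol or less apart, two reaction energies are too close to call; what is compared throughout is the electronic reaction energy in the gas phase; for both members the reaction energy is taken between the separate, relaxed molecules of the two sides, right-hand side less left-hand side; structures are not part of the comparison: reactants and products are those optimised at B3LYP-D3(BJ)/def2-SVP for both levels.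

At B3LYP-D3(BJ)/def2-SVP the 4-methylphenyl member shows a reaction energy of 2.1 kcal/mol, the acetamido member one of 0.1 kcal/mol; the two differ by 2.0 kcal/mol, with the acetamido member the lower.

The 4-methylphenyl member has a reaction energy of 2.1 kcal/mol at ωB97M-V/def2-TZVP, the acetamido member one of 0.6 kcal/mol, so that the acetamido member lies 1.5 kcal/mol lower.

On paper, the acetamido member's reaction forwards and the 4-methylphenyl member's backwards add up to an exchange, whose energy is the acetamido member's reaction energy less the 4-methylphenyl member's.

The step from B3LYP-D3(BJ)/def2-SVP to ωB97M-V/def2-TZVP changes the reaction energy of the 4-methylphenyl member by 0.0 kcal/mol and that of the acetamido member by +0.5 kcal/mol; with its sign, the difference is -2.0 kcal/mol before and -1.5 kcal/mol after the change, 0.5 kcal/mol apart.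

The count for this class covers 60 pairs built from 61 reactions: by size, reaction energies shift by 0.5 kcal/mol in the median and differences change by 0.6 kcal/mol; eight in ten differences change by no more than 1.5 kcal/mol; of 45 pairs with a lower member at B3LYP-D3(BJ)/def2-SVP, that member is still the lower at ωB97M-V/def2-TZVP in 36, the other one in none, and the call is too close in 9; this pair was itself counted.

For a pair of the class that was not counted, take the difference as it stands at B3LYP-D3(BJ)/def2-SVP and use that value at ωB97M-V/def2-TZVP: eight pairs out of ten stay within 1.5 kcal/mol; in 36 of the 45 ranked pairs the lower member stays the same; here the difference is no steadier than a single reaction energy, whose median shift is 0.5 kcal/mol against 0.6 kcal/mol; what is measured is the change of level, not the error of either level.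

For this pair the rule is off by 0.5 kcal/mol, a miss within the 1.5 kcal/mol that covers eight pairs in ten; and the acetamido member keeps the lower reaction energy from B3LYP-D3(BJ)/def2-SVP to ωB97M-V/def2-TZVP.

How often such an estimate holds was counted on some computed cases of the class; for further cases it may hold less often.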